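The azide `Cc1ccc([N:3]=[N+:1]=[N-:7])cc1` carries a methyl-substituted benzene ring on N3, the nitrogen at one end of its chain of three; N1 stands in the middle and N7 at the free end. As drawn, N1 bears the formal positive charge and N7 the formal negative one. The alkyne `C[C:9]#[C:2]Br` has two different ends: C9 bears a methyl group and C2 bears a bromine atom. Neither alkyne carbon carries a hydrogen, and each of them can meet either end of the azide. Two bonds form on either pairing, and each drawn product holds a five-membered ring of three nitrogens and two carbons.

One pairing is drawn in `Cc1ccc([N:3]=[N+:1]=[N-:7])cc1.C[C:9]#[C:2]Br>>Cc1ccc(-[n:3]2[n:1][n:7][c:2](Br)[c:9]2C)cc1`: N3-C9 and N7-C2 form, and the bromo-bearing carbon comes to stand at the terminal nitrogen, in `Cc1ccc(-n2nnc(Br)c2C)cc1`. The other pairing is `Cc1ccc([N:3]=[N+:1]=[N-:7])cc1.C[C:9]#[C:2]Br>>Cc1ccc(-[n:3]2[n:1][n:7][c:9](C)[c:2]2Br)cc1`: N3-C2 and N7-C9 form, and the bromo-bearing carbon comes to stand at the substituted nitrogen, in `Cc1ccc(-n2nnc(C)c2Br)cc1`. The neighbour of the aryl-bearing nitrogen in the new ring is a methyl-bearing carbon on the one path and a bromine-bearing carbon on the other.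

The forecaster reasoned that the highest filled orbital of the azide would be concentrated on N3. It reasoned that bromine would pull density from C2 and leave C9 with the larger coefficient in the empty orbital of the alkyne. The methyl group on C9 should work slightly against this, but the net polarization should still send N3 to C9 and N7 to C2. The forecaster also thought that the softer terminal nitrogen would suit the bromo-bearing carbon. Bromine should repel the ortho hydrogens of the aryl ring more than a methyl group would, and that repulsion should point the same way. The forecaster expected that the path with the bromo-bearing carbon at terminal nitrogen would have the lower barrier.

The setting, unless another is named: electronic energy, ωB97M-V/def2-TZVP//B3LYP-D3(BJ)/def2-SVP, the gas phase, with a barrier measured from the separated molecules. The blind forecast that the bromo-bearing carbon at terminal nitrogen path would have the lower barrier does not hold: the barrier in electronic energy above the separated molecules at ωB97M-V/def2-TZVP//B3LYP-D3(BJ)/def2-SVP in the gas phase on the bromo-bearing carbon at substituted nitrogen path, 21.3 kcal/mol, and that on the bromo-bearing carbon at terminal nitrogen path, 21.3 kcal/mol, are about the same.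

What do the two saddle points look like? With C9 at N3, the optimised structure has N3-C9 at 2.28 Å and N7-C2 at 2.15 Å at the transition state of the bromo-bearing carbon at terminal nitrogen path. How far have these two new bonds come at that geometry? Bond orders are Wiberg bond orders in the IAO basis, at B3LYP-D3(BJ)/def2-SVP. N3-C9 stands at 19% of its change in bond order at the transition state of the bromo-bearing carbon at terminal nitrogen path, and N7-C2 stands at 22% of its change in bond order. Taken as a pair, at the transition state of the bromo-bearing carbon at terminal nitrogen path, N7-C2 and N3-C9 are about equally far along.

The same two questions then go to the other pairing. With C2 at N3, the optimised structure has N3-C2 at 2.25 Å and N7-C9 at 2.16 Å at the transition state of the bromo-bearing carbon at substituted nitrogen path. N3-C2 stands at 20% of its change in bond order, and N7-C9 stands at 22% of its change in bond order. For this pair of bonds, at the transition state of the bromo-bearing carbon at substituted nitrogen path, N7-C9 and N3-C2 are about equally far along. Looking at both saddle points on their way from the separate molecules to the rings, the transition state is early in both paths.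

With both geometries in view, the two barriers come back into question. Side by side, the barrier in electronic energy above the separated molecules at ωB97M-V/def2-TZVP//B3LYP-D3(BJ)/def2-SVP in the gas phase of the bromo-bearing carbon at terminal nitrogen path and that of the bromo-bearing carbon at substituted nitrogen path lie 0.0 kcal/mol apart, which counts as about the same. The bromo-bearing carbon at substituted nitrogen path and the bromo-bearing carbon at terminal nitrogen path lie too close to name a winner.

The two products are the next matter. For these two rings, the reaction energy in electronic energy between the separate, relaxed molecules of the two sides at ωB97M-V/def2-TZVP//B3LYP-D3(BJ)/def2-SVP in the gas phase on the bromo-bearing carbon at terminal nitrogen path, -74.9 kcal/mol, is lower than that on the bromo-bearing carbon at substituted nitrogen path, -72.8 kcal/mol.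

Beside the barriers above stands a second pair of figures: the barrier in electronic energy above the separated molecules at B3LYP-D3(BJ)/def2-SVP in the gas phase on the bromo-bearing carbon at substituted nitrogen path, 15.5 kcal/mol, and that on the bromo-bearing carbon at terminal nitrogen path, 16.1 kcal/mol, are about the same.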